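The question is how high the barrier of the step `C[C:4](=[O:8])[N:1](C)[SiH2:9]c1ccncc1>>C/[C:4]([O:8][SiH2:9]c1ccncc1)=[N:1]\C` is, and what that figure means once several kinds of energy can be quoted for one saddle point.

N1 carries a methyl group, C4 and Si9. C4 carries a second methyl group and the double-bonded O8, and Si9 carries two hydrogens and a pyridyl ring. As drawn, from left to right, this step is a 1,3-shift of a silyl group from nitrogen to oxygen. Si9-O8 forms and Si9-N1 breaks in the same step, while N1-C4 rises to a double bond and C4-O8 drops to a single bond.

The forecaster pictured silicon bridging N1 and O8 on its way across. It reasoned that silicon with two hydrogens and one ring should be open to approach by the oxygen. The forecaster reasoned that the pyridyl ring should make silicon readier to take a fifth ligand. The two methyl groups were expected to be too small to interfere. The main cost was expected to lie in forming the bridge and in a partial loss of amide conjugation. For the energy of the step, the forecaster reasoned that the silicon-oxygen bond should be stronger than the silicon-nitrogen bond. It expected the loss of the carbonyl and of the amide conjugation to offset that gain in part. It concluded that the step should run downhill.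

For the numbers that follow, the level is ωB97M-V/def2-TZVP//B3LYP-D3(BJ)/def2-SVP in the gas phase, the energies are given in electronic energy and a barrier is counted from the reactant at its lowest located minimum, unless something else is named. The calculation has a barrier that comes to 11.3 kcal/mol in electronic energy above the reactant at its lowest located minimum at ωB97M-V/def2-TZVP//B3LYP-D3(BJ)/def2-SVP in the gas phase. The blind forecast of 23.0 kcal/mol for the barrier in electronic energy above the reactant at its lowest located minimum at ωB97M-V/def2-TZVP//B3LYP-D3(BJ)/def2-SVP in the gas phase turned out 11.7 kcal/mol too high.

The first correction brings in the vibrations of the molecule, and the saddle point then shows a barrier that comes to 10.6 kcal/mol in electronic energy with zero-point energy above the reactant at its lowest located minimum at ωB97M-V/def2-TZVP//B3LYP-D3(BJ)/def2-SVP in the gas phase. Thermal terms come next, with a barrier that comes to 10.3 kcal/mol in enthalpy above the reactant at its lowest located minimum at ωB97M-V/def2-TZVP//B3LYP-D3(BJ)/def2-SVP in the gas phase.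

The free energy of activation is the free-energy difference between the saddle point and the reactant, the quantity that enters the rate of a step.

The harmonic treatment yields a barrier that comes to 10.4 kcal/mol in free energy (harmonic, 1 atm) above the reactant at its lowest located minimum at ωB97M-V/def2-TZVP//B3LYP-D3(BJ)/def2-SVP in the gas phase. A separate treatment of the soft vibrations gives a barrier that comes to 10.7 kcal/mol in free energy (low modes after Grimme, 1 atm) above the reactant at its lowest located minimum at ωB97M-V/def2-TZVP//B3LYP-D3(BJ)/def2-SVP in the gas phase. Going from electronic energy to free energy (low modes after Grimme, 1 atm) at B3LYP-D3(BJ)/def2-SVP in the gas phase moves the barrier, counted from the reactant at its lowest located minimum, by 0.6 kcal/mol: the two values count as about the same. A change of standard state brings a barrier that comes to 10.4 kcal/mol in free energy (harmonic, 1 M) above the reactant at its lowest located minimum at ωB97M-V/def2-TZVP//B3LYP-D3(BJ)/def2-SVP in the gas phase, and in the other treatment a barrier that comes to 10.7 kcal/mol in free energy (low modes after Grimme, 1 M) above the reactant at its lowest located minimum at ωB97M-V/def2-TZVP//B3LYP-D3(BJ)/def2-SVP in the gas phase.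

Where does the step lead? The step shows a reaction energy of 5.6 kcal/mol in electronic energy between the minima at the two ends of the path at B3LYP-D3(BJ)/def2-SVP in the gas phase. The path has a reaction energy of 3.9 kcal/mol in electronic energy between the minima at the two ends of the path at ωB97M-V/def2-TZVP//B3LYP-D3(BJ)/def2-SVP in the gas phase. The comparison yields a reaction energy of 3.9 kcal/mol in electronic energy between the reactant and the product, each at its lowest located minimum at ωB97M-V/def2-TZVP//B3LYP-D3(BJ)/def2-SVP in the gas phase. The blind forecast of -4.0 kcal/mol for the reaction energy in electronic energy between the reactant and the product, each at its lowest located minimum at ωB97M-V/def2-TZVP//B3LYP-D3(BJ)/def2-SVP in the gas phase turned out 7.9 kcal/mol too low.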